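Let us put the step on the board: `O=C(OC)c1sc[c:5]c1N(C[CH:3]=[CH2:4])C(Nc1ccc(Cl)c(Cl)c1)=O>>C(N1c2c(sc[c:5]2[CH2:4][CH:3]C1)C(OC)=O)(=O)Nc1cc(Cl)c(cc1)Cl`. C5 is a ring carbon of the thiophene, and the unpaired electron is drawn on it. On one side its neighbour is the ring carbon that bears the nitrogen, and the next carbon round the ring carries the methyl ester group. On the other side C5 has a ring carbon with one hydrogen, bonded to sulfur. The nitrogen holds two further groups: the allyl group and a urea carbonyl that carries the dichlorophenyl amino group. In the allyl group, C3 and C4 are the double bond, and C4 is the methylene end.

Now the bonds. C4-C5 forms. C4-C3 turns into a single bond. In the product, the unpaired electron is drawn on C3, which is a member of the new ring. This is a six-membered ring closure by an aryl radical onto an allyl group.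

What does the transition state look like? How far apart are C4 and C5 there, and how long is C4-C3? We read C4-C5 measuring 2.35 Å in the transition structure, alongside C4-C3 measuring 1.34 Å in the transition structure. We set these beside the two sides of the arrow. On the left we have a C4-C3 length of 1.32 Å at the reactant end. On the right we have C4-C5 measuring 1.50 Å at the path's end, with a C4-C3 length of 1.49 Å at the path's product end.

What is the barrier, and where does the step finish? For the energies, barriers count from the starting minimum, as gas-phase electronic energy. Both geometries and energies were obtained with the neural network potential OrbMol v2. This closure comes with a barrier that comes to 1.9 kcal/mol. For the step as a whole, we have a -43.2 kcal/mol reaction energy between the minima at either end. The path began from a single initial conformer. The potential aims to copy ωB97M-V in def2-TZVPD.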